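Bonds to make and break in `F[C:9]1=[CH:5][CH2:7][CH:10]=[CH:3][CH2:11]1>>F[c:9]1[cH:5][cH:7][cH:10][cH:3][cH:11]1.[H][H]`: H7-H11 is the one new bond, and H7-C7 and C11-H11 are the two that break.

As drawn, from left to right, this step is a loss of dihydrogen from a cyclohexa-1,4-diene to an arene.

Note to self, read the reactant off the drawing. The reactant, `F[C:9]1=[CH:5][CH2:7][CH:10]=[CH:3][CH2:11]1`, is one neutral six-membered carbon ring. Going round it: C9 carries the fluorine and is double-bonded to C5; C5 has a single bond to C7; C7 has a single bond to C10; C10 is double-bonded to C3; C3 has a single bond to C11; and C11 links back to C9 by a single bond. That gives two ring double bonds, C5-C9 and C3-C10, and two methylene carbons, C7 and C11, opposite each other across the ring. C7 bears H7 and one further hydrogen, and C11 bears H11 and one further hydrogen. The two reacting carbons have different neighbours: C11 is bonded directly to C9, the fluorine-bearing carbon, while C7 has C5 between itself and C9. The fluorine is the ring's one substituent, and it stands on neither reacting carbon. H7 and H11 start on carbons three ring bonds apart, whichever way round the ring you count, and they end up bonded to each other.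

The products are dihydrogen, `[H][H]`, and fluorobenzene, `F[c:9]1[cH:5][cH:7][cH:10][cH:3][cH:11]1`. New in the ring is the arene: C7-C5, C7-C10, C9-C11, C11-C3, C5-C9 and C3-C10 are all drawn as bonds of one arene ring, C7 and C11 each bear one hydrogen, and C9 still bears the fluorine.

Gas phase, electronic energies, barriers from the reactant at its lowest located minimum; the geometries come from B3LYP-D3(BJ)/def2-SVP.

-2.2 kcal/mol: by so much this step's barrier moves from B3LYP/def2-SVP, 52.4 kcal/mol, to B3LYP-D3(BJ)/def2-SVP, 50.2 kcal/mol.

Eight of ten of the 73 steps of its class computed alike show a move between -2.5 kcal/mol and -1.8 kcal/mol, with a median of -2.3 kcal/mol: this step lies inside that span.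

A next step of this class computed alike: its barrier at B3LYP/def2-SVP plus the class's median, give or take 0.5 kcal/mol, is what to expect at B3LYP-D3(BJ)/def2-SVP: it held in eight of ten or more of these steps.

Tried on this step: 50.1 kcal/mol expected, 50.2 kcal/mol found at B3LYP-D3(BJ)/def2-SVP: off by 0.1 kcal/mol, inside the allowance.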